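`[CH:7]#[CH:1].C1COC([S:8][OH:9])O1>>C1COC([S@:8]([CH:1]=[CH2:7])=[O:9])O1`

`[CH:7]#[CH:1].C1CC([S:8][OH:9])C1>>C1CC([S@:8]([CH:1]=[CH2:7])=[O:9])C1`

The pair shown is made of two reactions of a single class: from left to right as drawn, a syn addition of a sulfenic acid to an alkyne over five centres, giving the vinyl sulfoxide each time.

The one change between the two members is the group on S8: the 1,3-dioxolan-2-yl member has a five-membered ring with two oxygen atoms there, the cyclobutyl member a four-membered ring of carbon atoms. On the left-hand side of each reaction stand two molecules: acetylene, with its carbons C1 and C7, and the sulfenic acid, in which S8 carries O9 and O9 carries H9. On the right-hand side stands one molecule, the vinyl sulfoxide. C1-S8 forms and C7-H9 forms; O9-H9 breaks. C7-C1 is drawn triple on the left and double on the right, and the sulfur-oxygen bond is drawn single on the left and double on the right. On both sides the changed group is bonded through a ring carbon directly to S8, an atom whose bonds change.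

A reaction energy is, for both members, the difference between the separate, relaxed molecules of the two sides, left-hand side subtracted from right-hand side; the four numbers rest on the structures optimised at B3LYP-D3(BJ)/def2-SVP; neither the kind of energy nor the medium changes: each number is an electronic reaction energy in the gas phase; lower means further towards the negative; at 1.0 kcal/mol or less apart, two reaction energies are too close to call.

Taken at M06-2X/def2-TZVP, the reaction energy is -28.4 kcal/mol in the 1,3-dioxolan-2-yl member's case and -30.8 kcal/mol in the cyclobutyl member's: the cyclobutyl member is lower in reaction energy by 2.4 kcal/mol.

At ωB97M-V/def2-TZVP the reaction energy of the 1,3-dioxolan-2-yl member is -30.2 kcal/mol and that of the cyclobutyl member -33.0 kcal/mol: a difference of 2.8 kcal/mol, and the cyclobutyl member lies lower.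

The difference, the cyclobutyl member's reaction energy less the 1,3-dioxolan-2-yl member's, is itself a reaction energy: that of a formal exchange, the cyclobutyl member's reaction run forwards and the 1,3-dioxolan-2-yl member's run backwards.

From M06-2X/def2-TZVP to ωB97M-V/def2-TZVP, -1.8 kcal/mol is the shift of the 1,3-dioxolan-2-yl member's reaction energy and -2.2 kcal/mol that of the cyclobutyl member's; the difference between the two changes by 0.4 kcal/mol, from -2.4 kcal/mol to -2.8 kcal/mol.

In this class, where 217 pairs of 172 reactions are counted, 0.2 kcal/mol is the median size of a difference's change, 2.9 kcal/mol that of a reaction energy's shift; in eight pairs out of ten the change is 0.6 kcal/mol or less; of 139 pairs with a lower member at M06-2X/def2-TZVP, that member is still the lower at ωB97M-V/def2-TZVP in 132, the other one in none, and the call is too close in 7; that count includes this pair.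

In the case of one more pair from this class, estimate the difference at ωB97M-V/def2-TZVP by the one at M06-2X/def2-TZVP; eight times out of ten the two lie within 0.6 kcal/mol; in 132 of the 139 ranked pairs the lower member stays the same; the 0.2 kcal/mol of a difference compares with 2.9 kcal/mol for a reaction energy on its own: at least double; what is measured is the change of level, not the error of either level.

This pair's own difference changes by 0.4 kcal/mol between the two settings, within the rule's 0.6 kcal/mol; the cyclobutyl member stays the lower member, at M06-2X/def2-TZVP and at ωB97M-V/def2-TZVP.

How often such an estimate holds was counted on some computed cases of the class; for further cases it may hold less often.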